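`COC(=O)C[C:4](C)([CH3:2])[S@:9](C)=[O:1]>>COC(=O)C[C:4](C)=[CH2:2].C[S:9][OH:1]`

`C[S@:9](=[O:1])[C:4](C)(Cc1c(F)c(F)c(F)c(F)c1F)[CH3:2]>>C[S:9][OH:1].C[C:4](Cc1c(F)c(F)c(F)c(F)c1F)=[CH2:2]`

As drawn, from left to right, either reaction is a sulfoxide syn elimination.

What stays the same in the methoxycarbonyl member and the pentafluorophenyl member is the reacting core. Each reactant is a sulfoxide in which S9 carries O1, a methyl group and the carbon C4. Besides S9, C4 is bonded to three carbons: the methyl carbon C2, a second methyl carbon with no label, and a methylene carbon. H2 is one of the three hydrogens on C2. In each reaction H2-O1 forms, H2-C2 and C4-S9 break, C2-C4 rises to a double bond, and S9-O1 drops to a single bond.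

The one group that is changed stands on the methylene carbon. In the methoxycarbonyl member it is an ester group, whose carbonyl carbon is bonded to that methylene and carries a methoxy group. In the pentafluorophenyl member it is a benzene ring with five fluorine atoms, bonded to that methylene through its sixth ring carbon. The methylene carbon is next to C4 and takes part in no drawn bond change. The changed group therefore sits further off, one carbon away from C4, on no atom that gains or loses a bond.

Each reaction gives two products. One is an alkene with C2 as its methylene end, in which C4 keeps the unlabelled methyl group and the methylene carbon with the changed group. The other, common to both members, is methanesulfenic acid, in which S9 carries a methyl group and O1, and O1 carries the former H2.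

The geometries come from B3LYP-D3(BJ)/def2-SVP for both levels; a barrier means, for both members, the height above the reactant at its lowest located minimum; gaps of 1.0 kcal/mol or less are left uncalled; the kind of energy and the medium stay the same throughout: electronic energy, in the gas phase.

For the methoxycarbonyl member the barrier at B3LYP-D3(BJ)/def2-SVP is 24.3 kcal/mol, for the pentafluorophenyl member it is 23.1 kcal/mol; the pentafluorophenyl member's is the lower by 1.2 kcal/mol.

At B3LYP-D3(BJ)/def2-TZVP the barrier is 28.9 kcal/mol for the methoxycarbonyl member and 29.1 kcal/mol for the pentafluorophenyl member: the two lie 0.2 kcal/mol apart, too close to call.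

From B3LYP-D3(BJ)/def2-SVP to B3LYP-D3(BJ)/def2-TZVP the methoxycarbonyl member's barrier moves by +4.6 kcal/mol and the pentafluorophenyl member's by +6.0 kcal/mol: the gap (the pentafluorophenyl member's barrier less the methoxycarbonyl member's) goes from -1.2 kcal/mol to +0.2 kcal/mol and so moves by 1.4 kcal/mol.

For the 71 pairs counted in this class, which 85 reactions make up, the sizes of the moves have these medians: 5.9 kcal/mol for a barrier, 0.7 kcal/mol for a gap; for eight of ten gaps the move is 1.3 kcal/mol or less; the order that is called at B3LYP-D3(BJ)/def2-SVP, in 41 pairs, stands at B3LYP-D3(BJ)/def2-TZVP in 36, is turned round in none and is too close to call in 5; this pair is among those counted.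

As for a further pair of this class, take the gap at B3LYP-D3(BJ)/def2-SVP as the estimate of the gap at B3LYP-D3(BJ)/def2-TZVP, usually to within 1.3 kcal/mol; the barriers themselves move at least twice as far: 5.9 kcal/mol in the median against 0.7 kcal/mol; these numbers leave aside how near either level comes to the truth.

This pair's gap moves by 1.4 kcal/mol, beyond the allowance of 1.3 kcal/mol; and the order that is called at B3LYP-D3(BJ)/def2-SVP cannot be called at B3LYP-D3(BJ)/def2-TZVP.

How often such an estimate holds was counted on some computed cases of the class; for further cases it may hold less often.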